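The groups on the reacting atoms can be read straight from the reaction as drawn, `CC(C)C[CH2:8][C:4](=O)[CH:3]=[N+:9]=[N-:5]>>CC(C)C[CH2:8][CH:3]=[C:4]=O.[N:9]#[N:5]`. The reactant `CC(C)C[CH2:8][C:4](=O)[CH:3]=[N+:9]=[N-:5]` is an open-chain diazo ketone with no ring in it. Its carbonyl carbon C4 carries a doubly bonded oxygen, and its two other bonds go to carbon, one to C3 and one to C8. C3 is the diazo carbon. It bears one hydrogen and has C4 as its sole carbon neighbour. Its diazo group is drawn with a double bond from C3 to N9 and a double bond from N9 to N5, with a formal positive charge on N9 and a formal negative charge on N5. C8 is a methylene carbon, bonded to C4 on one side and to a further methylene on the other. Beyond that further methylene stands a carbon with two methyl groups, and the chain ends there. The group on C4 is therefore a branched alkyl chain of five carbons, counting C8, with its branching point two bonds away from C8. The chain carries no heteroatom and no multiple bond.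

The step drawn here, read from left to right, is a Wolff rearrangement.

Two products stand on the right. The first, `CC(C)C[CH2:8][CH:3]=[C:4]=O`, is a ketene, and the second, `[N:9]#[N:5]`, is dinitrogen, made up of N9 and N5. Three bonds are made or broken as drawn: C8-C3 forms, C8-C4 breaks and C3-N9 breaks. Two further bonds change their order in the drawing: C4-C3 rises to a double bond, and N9-N5 rises to a triple bond. C8 changes its partner from C4 to C3, and its two hydrogens and the rest of the chain stay on it. C3 is the atom where two of the three bonds meet: it takes up C8 and gives off N9, and it keeps its hydrogen. C4 gives up C8 and keeps its oxygen, and the carbon-oxygen double bond is drawn the same on both sides. The formal charges of the diazo group are gone on the right, where both products are drawn neutral.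

A bond's progress is the share made of its change in Wiberg bond order from end to end of the path; the energies, electronic, in the gas phase, at B3LYP-D3(BJ)/def2-SVP, count from the minimum at the reactant end of the path. This step's barrier is 43.1 kcal/mol and its reaction energy -22.4 kcal/mol. The saddle point has C8-C3 at 2.23 Å (bond order 0.18), C8-C4 at 1.60 Å (bond order 0.79) and C3-N9 at 2.11 Å (bond order 0.26). At the saddle point the three forming and breaking bonds have come 39% of their way on the mean; its class, 90 steps computed alike, has a median of 40%, with eight of ten from 39% to 41%: this step lies at the lower edge of that span. Halved at the median of their reaction energies, -23.2 kcal/mol, these steps show a median of 40% at the saddle points of the more downhill half and of 40% in the other half: in this class the two halves do not part clearly; this step is of the less downhill half. Three classes computed alike, in the order of their median reaction energies, each with that median and with the median of how far the bonds have come at its saddle points: a 1,3-dipolar cycloaddition of an azimine to an alkyne, 158 steps: -51.5 kcal/mol, 30%; this step's class, 90 steps: -23.2 kcal/mol, 40%; a [1,7]-sigmatropic hydrogen shift, 67 steps: -3.7 kcal/mol, 49%. With the geometries unchanged, a better level, ωB97M-V/def2-TZVP, gives this step a barrier of 34.2 kcal/mol. For steps of this kind ωB97M-V/def2-TZVP puts the reaction energy about 10 kcal/mol lower than B3LYP-D3(BJ)/def2-SVP does, which would make it about -32 kcal/mol for this step. At ωB97M-V/def2-TZVP the median reaction energy for this step's class would be about -33 kcal/mol in place of -23.2 kcal/mol.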